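`O=[C:4]=[CH:8]F.COC(=O)OC[CH:3]=[O:9]>>COC(=O)OC[C@H:3]1[C@H:8](F)[C:4](=O)[O:9]1`

`O=[C:4]=[CH:8]Cl.COC(=O)OC[CH:3]=[O:9]>>COC(=O)OC[C@H:3]1[C@H:8](Cl)[C:4](=O)[O:9]1`

The two reactions shown share their class: either one, taken from left to right as drawn, is a [2+2] cycloaddition of a ketene with a carbonyl compound to a beta-lactone.

Both reactions share one aldehyde, a methyl carbonate whose far oxygen carries a methylene group, and that methylene group carries the formyl carbon C3 with its double bond to O9. Beside this aldehyde on the left-hand side stands a ketene: fluoroketene in the fluoro member, chloroketene in the chloro member. In each ketene C4 is the central carbon, double-bonded to its own oxygen and to C8. Each right-hand side is one molecule, built on a four-membered ring of three carbons and one oxygen. Two new bonds, C8-C3 and C4-O9, close this ring, which runs from O9 through C3, C8 and C4 back to O9. C8-C4 drops to a single bond, and C3-O9 drops to a single bond. The one group changed is the halogen: fluorine in the fluoro member, chlorine in the chloro member. On the left-hand side it sits on C8, an atom whose bonds change, the terminal carbon of the ketene. On the right-hand side it sits on that same atom, now the ring carbon between C3 and C4.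

Either member's reaction energy is a difference between the separate, relaxed molecules of the two sides: right-hand side less left-hand side; structures are not part of the comparison: reactants and products are those optimised at B3LYP-D3(BJ)/def2-SVP for both levels; which member has the lower, that is the more negative, reaction energy is said only for differences above 1.0 kcal/mol; the reaction energies compared are electronic ones, for the gas phase. At M06-2X/def2-TZVP the reaction energy of the fluoro member is -44.6 kcal/mol and that of the chloro member -37.7 kcal/mol; the fluoro member's reaction energy is the lower of the two, by 6.9 kcal/mol. Taken at ωB97M-V/def2-TZVP, the reaction energy is -46.0 kcal/mol in the fluoro member's case and -39.2 kcal/mol in the chloro member's: the fluoro member is lower in reaction energy by 6.8 kcal/mol. The difference, the chloro member's reaction energy less the fluoro member's, is what a formal exchange would cost or give: the chloro member's reaction forwards together with the fluoro member's backwards. On going from M06-2X/def2-TZVP to ωB97M-V/def2-TZVP the reaction energy of the fluoro member shifts by -1.4 kcal/mol, the one of the chloro member by -1.5 kcal/mol; with its sign, the difference is +6.9 kcal/mol before and +6.8 kcal/mol after the change, 0.1 kcal/mol apart. For this class the count runs over 461 pairs, which draw on 357 reactions: the median sizes are 1.6 kcal/mol for the shift of a reaction energy and 0.3 kcal/mol for the change of a difference; in eight pairs out of ten the change stays at 0.5 kcal/mol or less; a lower member can be named at M06-2X/def2-TZVP in 388 pairs: at ωB97M-V/def2-TZVP the same member is lower in 384, the other in none, and the call is too close in 4; the pairs counted for the class include this pair. For one more pair from the class, estimate the difference at ωB97M-V/def2-TZVP by the one at M06-2X/def2-TZVP; eight times out of ten the two lie within 0.5 kcal/mol; the lower member stays the lower in 384 of 388 pairs that can be ranked; a difference changes by 0.3 kcal/mol in the median, a reaction energy on its own shifts by 1.6 kcal/mol: at least twice as much; the counts compare one setting with the other and give no verdict on either level. Carried over unchanged, this pair's difference would be off by 0.1 kcal/mol, within the 0.5 kcal/mol allowed; and the fluoro member keeps the lower reaction energy from M06-2X/def2-TZVP to ωB97M-V/def2-TZVP.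

How often such an estimate holds was counted on some computed cases of the class; for further cases it may hold less often.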